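`CC(=O)/[CH:2]=[N+:5](/C)[O-:1].CCO[C:7]#[CH:6]>>CCO[C:7]1=[CH:6][C@H:2](C(C)=O)[N:5](C)[O:1]1`

`CC/[CH:2]=[N+:5](/C)[O-:1].CCO[C:7]#[CH:6]>>CCO[C:7]1=[CH:6][C@H:2](CC)[N:5](C)[O:1]1`

Each of the two reactions drawn here, read from left to right, is a 1,3-dipolar cycloaddition of a nitrone to an alkyne.

The single change between the two structures sits on C2 of the nitrone: the acetyl member has an acetyl group there, and the ethyl member has an ethyl group. C2 is an atom that gains a bond in the reaction, and the changed group stands directly on it. In the acetyl member, C2 is joined to the carbonyl carbon of a ketone; in the ethyl member, it is joined to a methylene carbon. Each nitrone has the chain C2, N5, O1. O1 has the formal negative charge, N5 has the formal positive charge and a methyl group, and C2 is double-bonded to N5 and has one hydrogen. The partner in both reactions is an alkyne with an ethoxy group on C7 and a hydrogen on the end carbon C6. Two bonds form, C2-C6 and O1-C7, and no bond breaks outright. C2-N5 drops to a single bond, and the triple bond C6-C7 ends as a double bond. Each product is a neutral five-membered ring of O1, N5, C2, C6 and C7, with the ethoxy group on C7 and the acetyl or ethyl group on C2.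

Which barrier is the lower is said only for gaps over 1.0 kcal/mol; the two barriers have the same kind of zero: the separated molecules; the geometries come from B3LYP-D3(BJ)/def2-SVP for both levels; all barriers here are electronic energies in the gas phase.

At B3LYP-D3(BJ)/def2-SVP one finds a barrier of 5.7 kcal/mol for the acetyl member and of 6.3 kcal/mol for the ethyl member: 0.6 kcal/mol apart, and so too close to call.

For the acetyl member the barrier at ωB97M-V/def2-TZVP is 10.6 kcal/mol, for the ethyl member it is 11.9 kcal/mol; between the two lies a gap of 1.3 kcal/mol, the acetyl member being the lower.

The acetyl member's barrier moves by +4.9 kcal/mol from B3LYP-D3(BJ)/def2-SVP to ωB97M-V/def2-TZVP, the ethyl member's by +5.6 kcal/mol: the gap (the ethyl member's barrier less the acetyl member's) goes from +0.6 kcal/mol to +1.3 kcal/mol and so moves by 0.7 kcal/mol.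

Among 326 counted pairs that 329 reactions of the class form, barriers move by 4.8 kcal/mol in the median, gaps by 0.5 kcal/mol, each taken without its sign; in eight of ten pairs the gap moves by 0.9 kcal/mol at most; the order that is called at B3LYP-D3(BJ)/def2-SVP, in 221 pairs, stands at ωB97M-V/def2-TZVP in 181, is turned round in 1 and is too close to call in 39; the count takes in this pair too.

If a further pair of this class is in question, take the gap at B3LYP-D3(BJ)/def2-SVP as the estimate of the gap at ωB97M-V/def2-TZVP, usually to within 0.9 kcal/mol; a barrier by itself moves by 4.8 kcal/mol in the median, at least twice as far as a gap (0.5 kcal/mol); the 0.9 kcal/mol comes from the spread of the gaps' moves and says nothing of the error of either level.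

For this pair the gap's move is 0.7 kcal/mol: within the 0.9 kcal/mol that covers eight cases of ten; at B3LYP-D3(BJ)/def2-SVP the two are too close to call; at ωB97M-V/def2-TZVP the acetyl member has the lower barrier.

How often such an estimate holds was counted on some computed cases of the class; for further cases it may hold less often.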